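`[CH3:8][OH:1].CC(C)OC[C:2](C)=[O:5]>>[CH2:8]=[O:1].CC(C)OC[C@H:2](C)[OH:5]`

`[CH3:8][OH:1].C[C:2](CCC#N)=[O:5]>>[CH2:8]=[O:1].C[C@H:2](CCC#N)[OH:5]`

One class holds both reactions shown: taken from left to right as drawn, either one is an uncatalysed transfer of two hydrogens from an alcohol to a carbonyl group.

The single change between the two structures is one group: the isopropoxy member carries an isopropoxy group at the place where the cyanomethyl member carries a cyanomethyl group. The left-hand side of each reaction holds methanol and a ketone, and the two ketones differ by that group alone. The right-hand side of each holds formaldehyde and a secondary alcohol, and the two alcohols differ in the same way. The labels serve both reactions. The right-hand side has two bonds that the left-hand side lacks, H8-C2 and H1-O5. The bonds H8-C8 and O1-H1 of methanol are gone. C8-O1 rises to a double bond, and C2-O5 drops to a single bond. On each side, the changed group stands on a methylene carbon bonded to C2. The isopropoxy group is attached to that methylene carbon through its oxygen, the cyanomethyl group through its own methylene carbon. The changed group therefore sits on no atom whose bonds change and next to none: it is further off, with one carbon between it and C2.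

The reaction energies compared are electronic ones, for the gas phase; one definition serves both members: right-hand side less left-hand side, taken between the separate, relaxed molecules of the two sides; the four numbers rest on the structures optimised at B3LYP-D3(BJ)/def2-SVP; lower means further towards the negative; at 1.0 kcal/mol or less apart, two reaction energies are too close to call.

The isopropoxy member has a reaction energy of 5.6 kcal/mol at B3LYP/def2-SVP, the cyanomethyl member one of 8.7 kcal/mol: the isopropoxy member is lower in reaction energy by 3.1 kcal/mol.

At B3LYP-D3(BJ)/def2-SVP, 4.9 kcal/mol is computed as the reaction energy of the isopropoxy member, 7.6 kcal/mol as that of the cyanomethyl member: the isopropoxy member is lower in reaction energy by 2.7 kcal/mol.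

On paper, the cyanomethyl member's reaction forwards and the isopropoxy member's backwards add up to an exchange, whose energy is the cyanomethyl member's reaction energy less the isopropoxy member's.

The isopropoxy member's reaction energy shifts by -0.7 kcal/mol between B3LYP/def2-SVP and B3LYP-D3(BJ)/def2-SVP; the cyanomethyl member's shifts by -1.1 kcal/mol; the difference was +3.1 kcal/mol and becomes +2.7 kcal/mol: a change of 0.4 kcal/mol.

For 249 pairs from 225 reactions of the class, by size, reaction energies shift by 0.6 kcal/mol in the median and differences change by 0.2 kcal/mol; eight in ten differences change by no more than 0.4 kcal/mol; a lower member is named at B3LYP/def2-SVP in 162 pairs; at B3LYP-D3(BJ)/def2-SVP that member stays lower in 152, gives way in none, and the call is too close in 10; that count includes this pair.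

In the case of one more pair from this class, take the difference at B3LYP-D3(BJ)/def2-SVP to be its value at B3LYP/def2-SVP: within 0.4 kcal/mol of that value eight times out of ten; in 152 of the 162 ranked pairs the lower member stays the same; single reaction energies are shifted at least twice as much, 0.6 kcal/mol against 0.2 kcal/mol in the median; what is measured is the change of level, not the error of either level.

Carried over unchanged, this pair's difference would be off by 0.4 kcal/mol, within the 0.4 kcal/mol allowed; the isopropoxy member stays the lower member, at B3LYP/def2-SVP and at B3LYP-D3(BJ)/def2-SVP.

How often such an estimate holds was counted on some computed cases of the class; for further cases it may hold less often.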